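In the reactant `CS[C:8](=[S:5])[O:2][CH2:7][CH2:1]C(N)=O`, C8 is a thiocarbonyl carbon: it carries the doubly bonded sulfur S5, a methylthio group and the oxygen O2. O2 links C8 to the methylene carbon C7, and C7 is bonded to a second methylene carbon, C1. C1 bears H1, one unnamed hydrogen and a primary amide group, attached through the amide carbonyl carbon. The step as drawn is `CS[C:8](=[S:5])[O:2][CH2:7][CH2:1]C(N)=O>>CS[C:8]([SH:5])=[O:2].NC(=O)[CH:1]=[CH2:7]`. As drawn, from left to right, this step is a Chugaev elimination.

One molecule enters the step and two leave it, and no species carries a formal charge. In the reactant, S5 and H1 share no bond: the chain that connects them runs from S5 through C8, O2, C7 and C1 to H1. No bond of the methylthio group or of the amide group changes in the step. One bond forms, H1-S5, and two bonds break, H1-C1 and C7-O2. Three further bonds change order: C1-C7 rises to a double bond, O2-C8 rises to a double bond, and C8-S5 drops to a single bond. C7-O2 is the sole link between the two parts of the reactant, so its loss gives two separate molecules. At the saddle point, the reacting atoms form a ring of six atoms. The product `CS[C:8](=[O:2])[SH:5]` has a new carbonyl group at C8, and S5 now bears the former H1 as a thiol. The product `[CH2:7]=[CH:1]C(N)=O` has a new carbon-carbon double bond, with the amide group on C1 and a terminal methylene group at C7.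

Geometries from B3LYP-D3(BJ)/def2-SVP; on them electronic energies in the gas phase, barriers from the reactant at its lowest located minimum. The barrier of this step: 36.7 kcal/mol at B3LYP/def2-SVP; 36.1 kcal/mol at B3LYP-D3(BJ)/def2-SVP; the move, -0.6 kcal/mol. The class's own record, 94 steps computed alike: a median move of -0.5 kcal/mol, eight of ten from -1.6 kcal/mol to +0.8 kcal/mol: this step lies inside that span. A small median move, -0.5 kcal/mol: what counts on a next step of this class computed alike is the allowance, 1.3 kcal/mol around the barrier at B3LYP/def2-SVP with the median added: it held in eight of ten or more of these steps. For this step too the sum came within the allowance: 36.2 kcal/mol, 0.1 kcal/mol from its barrier at B3LYP-D3(BJ)/def2-SVP; without the median added the miss is 0.6 kcal/mol; this step is itself among the 94 steps counted.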